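Start with the drawing, `c1coc([C@H:11]2[C@H:8]3[CH:2]=[CH:1][C@H:10]([CH:7]=[CH:6]3)[CH2:9]2)n1>>[cH:1]1[cH:2][cH:8][cH:6][cH:7][cH:10]1.c1coc([CH:11]=[CH2:9])n1`: an oxazole ring, attached through the carbon between its oxygen and nitrogen, sits on C11, which also bears one hydrogen, and its neighbour C9 is a methylene carbon with two hydrogens. The step drawn here, read from left to right, is a retro-Diels-Alder loss of an alkene from a bicyclooctadiene to an arene. In the reactant, C8 and C10 are the bridgeheads, each bearing one hydrogen. Three bridges link them: the alkene C2-C1, the alkene C7-C6, and the saturated bridge C9-C11, the one with the oxazole ring on it. The alkene carbons C1, C2, C6 and C7 bear one hydrogen each and no other group. C8 is bonded to C11 and C10 to C9, and those are the two bonds that break: C8-C11 and C10-C9. C9-C11 rises to a double bond, which leaves C11 with the oxazole ring and one hydrogen and C9 with two hydrogens at the end of a vinyl group. The six carbons C1, C2, C8, C6, C7 and C10 end up as a new benzene ring, each with one hydrogen. Both barriers are electronic energies in the gas phase, counted from the reactant at its lowest located minimum, on geometries from B3LYP-D3(BJ)/def2-SVP. Between B3LYP/def2-SVP and B3LYP-D3(BJ)/def2-SVP this step's barrier moves by -1.1 kcal/mol: from 24.3 kcal/mol to 23.2 kcal/mol. Of its class 124 steps are computed alike: for them that move has a median of -1.1 kcal/mol, and eight of ten lie between -1.5 kcal/mol and -0.8 kcal/mol: this step lies inside that span. For a next step computed alike expect the barrier at B3LYP-D3(BJ)/def2-SVP within 0.4 kcal/mol of its barrier at B3LYP/def2-SVP plus the class's median: of the steps counted, eight of ten or more bear that out. Taken as it is, this step's barrier at B3LYP/def2-SVP misses the one at B3LYP-D3(BJ)/def2-SVP by 1.1 kcal/mol; adding the median gives 23.2 kcal/mol and leaves 0.0 kcal/mol: within the allowance. This step is itself among the 124 steps counted. With the geometries unchanged, a better level, ωB97M-V/def2-TZVP, gives this step a barrier of 31.7 kcal/mol.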